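`N#C[C@H:1](CCO)[NH2:2]`

Student: How high is the barrier when the hydrogen on the carbon next to the amino group hops over to the nitrogen, and how much does that number move with the level of theory?

Tutor: Start with the ring in which the bonds change. At the saddle point the reacting atoms C1, N2 and H1 form a ring of three atoms. C1 and N2 are bonded to each other throughout, and H1 passes between them. In the reactant `N#C[C@H:1](CCO)[NH2:2]`, C1 carries four things: the cyano group, the hydroxyethyl chain, the amino nitrogen N2 and the hydrogen H1. In the product `N#C[C-:1](CCO)[NH3+:2]`, the former H1 stands on N2. Two bonds change in this one step: C1-H1 breaks, and N2-H1 forms. The drawn structures also show the formal charges. The reactant is drawn with none; in the product C1 bears a negative charge and N2, now with three hydrogens, a positive one, on neighbouring atoms.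

What remains open can only be asked of a calculation. How high does the saddle point stand above the reactant? What does the product cost against the reactant? And what do other functionals and another basis set say about the same structures? A word on conventions comes before any number: energies are given in electronic energy at B3LYP-D3(BJ)/def2-SVP in the gas phase, unless something else is named, and a barrier is counted from the minimum at the reactant end of the path.

For the height of the saddle point, the calculation gives a barrier of 74.1 kcal/mol in electronic energy above the minimum at the reactant end of the path at B3LYP-D3(BJ)/def2-SVP in the gas phase. The other levels were applied as single points, and with the saddle point and the minima on both sides kept as optimised at B3LYP-D3(BJ)/def2-SVP, the barrier in electronic energy above the minimum at the reactant end of the path in the gas phase comes to 73.8 kcal/mol at B3LYP/def2-SVP, 76.3 kcal/mol at M06-2X/def2-TZVP, 76.1 kcal/mol at ωB97M-V/def2-TZVP and 74.1 kcal/mol at B3LYP-D3(BJ)/def2-SVP.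

Now the reaction energies, taken in the same sequence of levels. The geometry's own level gives a reaction energy of 44.6 kcal/mol in electronic energy between the minima at the two ends of the path at B3LYP-D3(BJ)/def2-SVP in the gas phase. Leaving out the dispersion term, the calculation gives a reaction energy of 44.9 kcal/mol in electronic energy between the minima at the two ends of the path at B3LYP/def2-SVP//B3LYP-D3(BJ)/def2-SVP in the gas phase. The next functional yields a reaction energy of 46.8 kcal/mol in electronic energy between the minima at the two ends of the path at M06-2X/def2-TZVP//B3LYP-D3(BJ)/def2-SVP in the gas phase. The remaining one yields a reaction energy of 46.9 kcal/mol in electronic energy between the minima at the two ends of the path at ωB97M-V/def2-TZVP//B3LYP-D3(BJ)/def2-SVP in the gas phase.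

That leaves your second question, the shifts of the barrier against the geometry's own level. According to the calculation, going from B3LYP-D3(BJ)/def2-SVP to B3LYP/def2-SVP//B3LYP-D3(BJ)/def2-SVP, in electronic energy in the gas phase, moves the barrier, counted from the minimum at the reactant end of the path, by 0.4 kcal/mol, which counts as about the same. Next, going from B3LYP-D3(BJ)/def2-SVP to M06-2X/def2-TZVP//B3LYP-D3(BJ)/def2-SVP, in electronic energy in the gas phase, raises the barrier, counted from the minimum at the reactant end of the path, by 2.1 kcal/mol. Finally, going from B3LYP-D3(BJ)/def2-SVP to ωB97M-V/def2-TZVP//B3LYP-D3(BJ)/def2-SVP, in electronic energy in the gas phase, raises the barrier, counted from the minimum at the reactant end of the path, by 2.0 kcal/mol.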